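Start with the dipole, `CC(=O)[N-:6][N+:1](C)=[CH2:8]`. Its carbon end, C8, is a bare methylene end, double-bonded to N1. N1 carries a methyl group and the formal positive charge. The other end, N6, carries the formal negative charge and an acetyl group. Now look at the partner, `C/[CH:4]=[CH:5]\C=O`. Its double bond C4-C5 has a methyl group on C4 and a formyl group on C5, and the two groups are drawn cis.

What has to happen? Two bonds form on every path, one from each end of the dipole to one alkene carbon. The product, `CC(=O)N1[C@@H](C=O)[C@@H](C)CN1C`, has a five-membered ring with two adjacent nitrogens.

So where is the fork? In `CC(=O)[N-:6][N+:1](C)=[CH2:8].C/[CH:4]=[CH:5]\C=O>>CC(=O)[N:6]1[N:1](C)[CH2:8][C@H:4](C)[C@@H:5]1C=O`, C8-C4 forms and N6-C5 forms, and the formyl-bearing carbon ends up at nitrogen. In `CC(=O)[N-:6][N+:1](C)=[CH2:8].C/[CH:4]=[CH:5]\C=O>>CC(=O)[N:6]1[N:1](C)[CH2:8][C@H:5](C=O)[C@@H:4]1C`, C8-C5 forms and N6-C4 forms, and the formyl-bearing carbon ends up at carbon. On both routes C8-N1 and C4-C5 drop to single bonds. Each route then comes in two shapes, named by the formyl group: in endo it points to the side of the dipole's middle atom, and in exo it points away from it. That makes four paths from the same two molecules.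

What would you say from these drawings alone? The forecaster mistakenly reasoned that C8 would be the nucleophilic end of the dipole and that the acylated N6 would be much less nucleophilic, whereas in an azomethine imine such as this the nucleophilic end is the terminal nitrogen. It thought that the methyl-bearing C4 would be the electrophilic site of the partner. In the forecaster's view, the matched pairing should therefore join C8 to C4 and N6 to C5. In the other pairing the acetylated nitrogen would have to bond to the methyl-bearing carbon. The forecaster expected that both paths with the formyl-bearing carbon at nitrogen would have lower barriers than both paths with it at carbon. The forecaster judged that endo would lie below exo within each pair. The endo formyl group should gain some stabilising overlap with the dipole, and the forecaster mistakenly supposed that in the exo shape the methyl group would be forced toward the dipole and its acetyl group, whereas the methyl, being cis to the formyl group, also points away from the dipole's middle atom in that shape.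

Unless the sentence names something else, read every energy as electronic energy at ωB97M-V/def2-TZVP on geometries from B3LYP-D3(BJ)/def2-SVP in the gas phase and every barrier as measured from the separated molecules. As for the four barriers, the blind forecast that the barriers would rise in the order the endo formyl-bearing carbon at nitrogen path, the exo formyl-bearing carbon at nitrogen path, the endo formyl-bearing carbon at carbon path and the exo formyl-bearing carbon at carbon path does not hold: in rising order of the barrier in electronic energy above the separated molecules at ωB97M-V/def2-TZVP//B3LYP-D3(BJ)/def2-SVP in the gas phase: the exo formyl-bearing carbon at carbon path, 5.9 kcal/mol, and the endo formyl-bearing carbon at carbon path, 6.0 kcal/mol, about the same; the endo formyl-bearing carbon at nitrogen path, 9.6 kcal/mol, and the exo formyl-bearing carbon at nitrogen path, 10.6 kcal/mol, about the same.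

What do the saddle points look like? By bond order is meant the Wiberg bond order in the IAO basis, by charge the IAO charge, at B3LYP-D3(BJ)/def2-SVP. Begin on the nitrogen side, where the optimised structure has lengths of 2.06 Å for C8-C4 and 2.43 Å for N6-C5 at the transition state of the endo formyl-bearing carbon at nitrogen path. At the transition state of the endo formyl-bearing carbon at nitrogen path, N6-C5 is less advanced than C8-C4.

Cross the fork, and the saddle point carries lengths of 2.37 Å for C8-C5 and 2.13 Å for N6-C4 at the transition state of the exo formyl-bearing carbon at carbon path. Its endo companion carries lengths of 2.42 Å for C8-C5 and 2.07 Å for N6-C4 at the transition state of the endo formyl-bearing carbon at carbon path. Back on the nitrogen side, the exo shape has lengths of 2.08 Å for C8-C4 and 2.46 Å for N6-C5 at the transition state of the exo formyl-bearing carbon at nitrogen path. At the transition state of the exo formyl-bearing carbon at nitrogen path, N6-C5 is less advanced than C8-C4. And how far along the path do these saddle points sit? The transition state is early in all four paths.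

Take the two exo paths for the charges on the alkene carbons. One shows C4 with a charge of -0.11 e at the transition state of the exo formyl-bearing carbon at nitrogen path and C5 with a charge of -0.18 e. The other shows C4 with a charge of -0.02 e at the transition state of the exo formyl-bearing carbon at carbon path and C5 with a charge of -0.26 e.

Now return to the barriers, pair by pair. For the two paths on the carbon side, the barrier in electronic energy above the separated molecules at ωB97M-V/def2-TZVP//B3LYP-D3(BJ)/def2-SVP in the gas phase of the endo formyl-bearing carbon at carbon path and that of the exo formyl-bearing carbon at carbon path lie 0.1 kcal/mol apart, which counts as about the same. The exo formyl-bearing carbon at carbon path and the endo formyl-bearing carbon at carbon path lie too close to name a winner. Across the fork, the barrier in electronic energy above the separated molecules at ωB97M-V/def2-TZVP//B3LYP-D3(BJ)/def2-SVP in the gas phase of the exo formyl-bearing carbon at carbon path lies 3.7 kcal/mol below that of the endo formyl-bearing carbon at nitrogen path. Between the two exo paths, the barrier in electronic energy above the separated molecules at ωB97M-V/def2-TZVP//B3LYP-D3(BJ)/def2-SVP in the gas phase of the exo formyl-bearing carbon at carbon path lies 4.7 kcal/mol below that of the exo formyl-bearing carbon at nitrogen path.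

What about the products themselves? In rising order of the reaction energy in electronic energy between the separate, relaxed molecules of the two sides at ωB97M-V/def2-TZVP//B3LYP-D3(BJ)/def2-SVP in the gas phase: the endo formyl-bearing carbon at carbon path, -48.0 kcal/mol, and the exo formyl-bearing carbon at carbon path, -48.0 kcal/mol, about the same; the endo formyl-bearing carbon at nitrogen path, -46.8 kcal/mol, and the exo formyl-bearing carbon at nitrogen path, -46.8 kcal/mol, about the same.

Does the reaction energy go along with the barrier here?

Among the four paths, in every pair that differs in both, the lower barrier in electronic energy above the separated molecules at ωB97M-V/def2-TZVP//B3LYP-D3(BJ)/def2-SVP in the gas phase goes with the lower reaction energy between the separate, relaxed molecules of the two sides.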